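`COC[C:6]([CH2:1][O:7][CH:9]=[CH2:4])=[CH2:5]`

The reacting atoms make a ring of six, in this order around: C1, O7, C9, C4, C5, C6, and the transition state has that ring as a boat. Note to self: this ring is there at the transition state alone, and the reactant has no ring at all.

The reactant is `C=COCC(=C)COC`, labelled `COC[C:6]([CH2:1][O:7][CH:9]=[CH2:4])=[CH2:5]`, an open-chain ether. Start at O7, which has two carbon neighbours. On one side sits C9, a vinyl carbon with one hydrogen, double-bonded to the terminal methylene C4. On the other side sits the methylene C1, which is bonded to C6. C6 is double-bonded to a second terminal methylene, C5. The two carbons that meet, C4 and C5, each carry two hydrogens and no substituent. The one substituent on the ring atoms stands on C6: a methoxymethyl group, attached through its methylene carbon. Its own oxygen lies outside the ring, and none of its bonds change.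

Now the bond changes. C4-C5 forms and O7-C1 breaks, in the same step. C9-O7 rises to a double bond, and C1-C6 rises to a double bond. C4-C9 drops to a single bond, and C6-C5 drops to a single bond.

The product is `C=C(CCC=O)COC`, labelled `COC[C:6](=[CH2:1])[CH2:5][CH2:4][CH:9]=[O:7]`, again an open chain. O7 is now the carbonyl oxygen of an aldehyde, and C9 is the aldehyde carbon, still with its one hydrogen. C4 and C5 are two methylene links in the chain running from C9 to C6. C6 still carries the methoxymethyl group, and its double bond now runs to C1, the terminal methylene of the product.

This reaction's class has a card, which rests on 54 reactions of our own computing; each is, as drawn, a Claisen-type [3,3]-sigmatropic rearrangement of an allyl vinyl or allyl aryl ether, sulfide or amine, and has a path that joins its two ends; all of them are computed here along the path that passes through a boat-shaped saddle point, and start from a 5-substituted allyl vinyl ether. The level is ωB97M-V/def2-TZVP//B3LYP-D3(BJ)/def2-SVP in the gas phase, the energies are electronic, and a barrier counts from the minimum at the reactant end of the path. Eight of ten barriers of the card lie between 33.5 kcal/mol and 37.6 kcal/mol; the median is 35.9 kcal/mol. With each member left out in turn, the median of the others misses its barrier by 1.3 kcal/mol on the mean and comes within two kcal/mol for 83% of them. This reaction's own estimate, made without it, is 35.9 kcal/mol. The barrier from the calculation itself is 35.8 kcal/mol. This barrier lies inside the span in which eight of ten of the card's barriers lie. At 0.1 kcal/mol too high, the estimate's miss is smaller than the card's mean error of 1.3 kcal/mol. At the saddle point, for C4-C5 the card's middle eight tenths run from 2.31 Å to 2.43 Å, the card's estimate is 2.38 Å, the calculated length 2.39 Å; for O7-C1 the card's middle eight tenths run from 1.87 Å to 1.97 Å, the card's estimate is 1.94 Å, the calculated length 1.93 Å. By how far its bonds have changed, this is a central transition state.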